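`CCC[C:9]([CH:4]=[CH2:8])=[CH2:2].N#C[C:5]#[CH:6]`

How high is the barrier of the step below, and how far does that number differ from one level of theory to the next?

The propyl group sits on C9 of the diene `CCC[C:9]([CH:4]=[CH2:8])=[CH2:2]`, an inner carbon that also carries the methylene end C2 and is joined through C4 to the other methylene end, C8. In the partner `N#C[C:5]#[CH:6]`, the cyano group sits on C5, while C6 carries a hydrogen. The step as drawn is `CCC[C:9]([CH:4]=[CH2:8])=[CH2:2].N#C[C:5]#[CH:6]>>CCC[C:9]1=[CH:4][CH2:8][CH:6]=[C:5](C#N)[CH2:2]1`. Two bonds form, C8-C6 and C2-C5, so the carbon with the cyano group ends up joined to C2, and C2 stays bonded to the carbon with the propyl group. C4-C9 rises to a double bond, C8-C4 and C9-C2 drop to single bonds, and C6-C5 drops to a double bond. The product as drawn holds a six-membered ring. At the saddle point, the reacting atoms form a ring of six atoms.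

The step drawn here, read from left to right, is a Diels-Alder reaction with an alkyne as the dienophile.

The saddle point and the minima on both sides were optimised at B3LYP-D3(BJ)/def2-SVP, and each other level is a single point on those structures. What does the dispersion term do to the barrier? What does another basis set do, and what do the levels with other names do?

Here the level is B3LYP-D3(BJ)/def2-SVP in the gas phase, energies are told in electronic energy and a barrier is measured from the separated molecules, save where something else is named. The dispersion term comes up at the start: at B3LYP-D3(BJ)/def2-SVP, in electronic energy, the D3(BJ) dispersion term lowers the barrier, counted from the separated molecules, by 8.4 kcal/mol. The basis set is what changes next: in electronic energy in the gas phase, the change from B3LYP-D3(BJ)/def2-SVP to B3LYP-D3(BJ)/6-31G(d)//B3LYP-D3(BJ)/def2-SVP lowers the barrier, counted from the separated molecules, by 1.3 kcal/mol. Three levels with other names remain. For the first of them, in electronic energy in the gas phase, the change from B3LYP-D3(BJ)/def2-SVP to M06-2X/6-311+G(d,p)//B3LYP-D3(BJ)/def2-SVP raises the barrier, counted from the separated molecules, by 4.8 kcal/mol. For the second, in electronic energy in the gas phase, the change from B3LYP-D3(BJ)/def2-SVP to PBE0-D3(BJ)/def2-TZVP//B3LYP-D3(BJ)/def2-SVP moves the barrier, counted from the separated molecules, by 0.1 kcal/mol: the two values count as about the same. For the third, in electronic energy in the gas phase, the change from B3LYP-D3(BJ)/def2-SVP to ωB97X-D/def2-TZVP//B3LYP-D3(BJ)/def2-SVP raises the barrier, counted from the separated molecules, by 6.6 kcal/mol.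

What, then, are the barriers themselves? Keeping the structures of the saddle point and of the minima on both sides as B3LYP-D3(BJ)/def2-SVP gave them, the barrier in electronic energy above the separated molecules in the gas phase is 11.9 kcal/mol at B3LYP-D3(BJ)/def2-SVP, 20.3 kcal/mol at B3LYP/def2-SVP, 10.6 kcal/mol at B3LYP-D3(BJ)/6-31G(d), 16.7 kcal/mol at M06-2X/6-311+G(d,p), 12.0 kcal/mol at PBE0-D3(BJ)/def2-TZVP and 18.5 kcal/mol at ωB97X-D/def2-TZVP.

Now the energy of the whole step, from the separate reactants to the product. The starting value is a -69.8 kcal/mol reaction energy at B3LYP-D3(BJ)/def2-SVP in the gas phase, in electronic energy, between the separate, relaxed molecules of the two sides. Taking the levels in the same order, the calculation gives a -63.9 kcal/mol reaction energy at B3LYP/def2-SVP//B3LYP-D3(BJ)/def2-SVP in the gas phase, in electronic energy, between the separate, relaxed molecules of the two sides. Next stands a -70.4 kcal/mol reaction energy at B3LYP-D3(BJ)/6-31G(d)//B3LYP-D3(BJ)/def2-SVP in the gas phase, in electronic energy, between the separate, relaxed molecules of the two sides. After that comes a -67.6 kcal/mol reaction energy at M06-2X/6-311+G(d,p)//B3LYP-D3(BJ)/def2-SVP in the gas phase, in electronic energy, between the separate, relaxed molecules of the two sides. The next entry is a -75.3 kcal/mol reaction energy at PBE0-D3(BJ)/def2-TZVP//B3LYP-D3(BJ)/def2-SVP in the gas phase, in electronic energy, between the separate, relaxed molecules of the two sides. The sequence closes with a -70.4 kcal/mol reaction energy at ωB97X-D/def2-TZVP//B3LYP-D3(BJ)/def2-SVP in the gas phase, in electronic energy, between the separate, relaxed molecules of the two sides.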